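In `C1CC[C:5]([N-:10][N+:7]#[C:9]C2CC2)=[C:4]([CH3:6])C1>>C1CC/[C:5](=[N:10]/[N:7]=[CH:9]/C2CC2)[C:4](=[CH2:6])C1`, one bond has to be made and one has to be broken: H6-C9 forms and H6-C6 breaks. Read the drawing atom by atom. On the left, H6 sits on the methyl carbon C6, and C6 hangs on C4 of a six-membered carbon ring. C4 is double-bonded to C5, C5 carries N10, N10 is joined to N7, and N7 is triple-bonded to C9, which bears the cyclopropyl group. N10 has the formal negative charge and N7 the formal positive one. On the right, both charges are gone. Other bonds are redrawn as well. C6-C4 rises to a double bond. C4-C5 drops to a single bond. C5-N10 rises to a double bond. N7-C9 is drawn triple on the left and double on the right. The step drawn here, read from left to right, is a [1,6] shift of hydrogen from a methyl group, cis to the dipole on the far carbon of the vinyl group, to the nitrile carbon of an N-vinyl nitrile imine, giving an azine. This shift is one of two rival steps of this nitrile imine, and this calculation does not show it to beat the other, ring closure to a 4H-pyrazole.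

What has to be known before a barrier for this step can be trusted? To begin with, the structures it is counted on. The saddle point and the minima on both sides were optimised at B3LYP-D3(BJ)/def2-SVP, and every other level here is a single point on those structures. Two questions stay open. How high is the saddle point above the reactant? And how much of that number belongs to the level chosen? What follows is electronic energy at B3LYP-D3(BJ)/def2-SVP in the gas phase, with each barrier counted from the reactant at its lowest located minimum, wherever nothing else is named.

Take the second question now, one single point at a time. For the first of them, in electronic energy in the gas phase, the change from B3LYP-D3(BJ)/def2-SVP to M06-2X/def2-TZVP//B3LYP-D3(BJ)/def2-SVP raises the barrier, counted from the reactant at its lowest located minimum, by 3.4 kcal/mol. What does a second single point do? Here, in electronic energy in the gas phase, the change from B3LYP-D3(BJ)/def2-SVP to PBE0-D3(BJ)/def2-TZVP//B3LYP-D3(BJ)/def2-SVP moves the barrier, counted from the reactant at its lowest located minimum, by 0.8 kcal/mol: the two values count as about the same. And the third? On this one, in electronic energy in the gas phase, the change from B3LYP-D3(BJ)/def2-SVP to ωB97M-V/def2-TZVP//B3LYP-D3(BJ)/def2-SVP raises the barrier, counted from the reactant at its lowest located minimum, by 1.4 kcal/mol.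

What is the height itself? One set of structures, the saddle point and the minima on both sides as optimised at B3LYP-D3(BJ)/def2-SVP, gives a barrier in electronic energy above the reactant at its lowest located minimum in the gas phase of 24.6 kcal/mol at B3LYP-D3(BJ)/def2-SVP, 28.0 kcal/mol at M06-2X/def2-TZVP, 23.8 kcal/mol at PBE0-D3(BJ)/def2-TZVP and 26.0 kcal/mol at ωB97M-V/def2-TZVP.

Where does the product lie relative to the reactant? The calculation gives a -17.6 kcal/mol reaction energy between the reactant and the product, each at its lowest located minimum, in electronic energy at B3LYP-D3(BJ)/def2-SVP in the gas phase. Next comes a -22.1 kcal/mol reaction energy between the reactant and the product, each at its lowest located minimum, in electronic energy at M06-2X/def2-TZVP//B3LYP-D3(BJ)/def2-SVP in the gas phase. After it stands a -18.7 kcal/mol reaction energy between the reactant and the product, each at its lowest located minimum, in electronic energy at PBE0-D3(BJ)/def2-TZVP//B3LYP-D3(BJ)/def2-SVP in the gas phase. The remaining single point yields a -25.6 kcal/mol reaction energy between the reactant and the product, each at its lowest located minimum, in electronic energy at ωB97M-V/def2-TZVP//B3LYP-D3(BJ)/def2-SVP in the gas phase.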